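`FC(F)(F)[C:8]([CH:2]=[CH2:6])=[CH2:9].C/[CH:5]=[CH:1]/C=O`

Six atoms, one ring: at the saddle point the reacting atoms C6, C2, C8, C9, C1 and C5 form it. I write the step out now: `FC(F)(F)[C:8]([CH:2]=[CH2:6])=[CH2:9].C/[CH:5]=[CH:1]/C=O>>C[C@@H:5]1[CH2:6][CH:2]=[C:8](C(F)(F)F)[CH2:9][C@H:1]1C=O`. The step drawn here, read from left to right, is a Diels-Alder reaction.

I read the left side. One molecule is `[CH2:6]=[CH:2][C:8](=[CH2:9])C(F)(F)F`. C6 and C2 share a double bond, C2 and C8 a single bond, C8 and C9 a double bond. The trifluoromethyl group stands on C8. The other molecule is `C/[CH:5]=[CH:1]/C=O`. C5 and C1 share a double bond. A methyl group stands on C5 and a formyl group on C1.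

Now the right side. C6-C5 forms. C9-C1 forms. A six-membered carbon ring closes in the product. C2-C8 rises to a double bond. C6-C2 drops to a single bond. C8-C9 drops to a single bond. C5-C1 drops to a single bond. The transition state is exo, with the formyl group s-cis to the C5-C1 double bond.

The saddle point and the minima on both sides were optimised at B3LYP-D3(BJ)/def2-SVP. Every other level is a single point on those geometries. So I have my questions. How high is the barrier at each level? How far does the number differ from level to level? What is the reaction energy at each of them?

I need a starting convention. Here the level is B3LYP-D3(BJ)/def2-SVP in the gas phase, energies are told in electronic energy and a barrier is measured from the separated molecules, save where something else is named.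

I take the shifts before the barriers. I begin with the level that keeps the same functional and changes the basis set. Going from B3LYP-D3(BJ)/def2-SVP to B3LYP-D3(BJ)/def2-TZVP//B3LYP-D3(BJ)/def2-SVP, in electronic energy in the gas phase, raises the barrier, counted from the separated molecules, by 4.8 kcal/mol. Now I keep that basis set and change the functional. Going from B3LYP-D3(BJ)/def2-SVP to PBE0-D3(BJ)/def2-TZVP//B3LYP-D3(BJ)/def2-SVP, in electronic energy in the gas phase, raises the barrier, counted from the separated molecules, by 1.9 kcal/mol. I change the functional once again on the same basis set. Going from B3LYP-D3(BJ)/def2-SVP to ωB97M-V/def2-TZVP//B3LYP-D3(BJ)/def2-SVP, in electronic energy in the gas phase, raises the barrier, counted from the separated molecules, by 7.4 kcal/mol. The last level returns to the basis set of the geometry, with another functional. Going from B3LYP-D3(BJ)/def2-SVP to ωB97X-D/def2-SVP//B3LYP-D3(BJ)/def2-SVP, in electronic energy in the gas phase, raises the barrier, counted from the separated molecules, by 3.9 kcal/mol.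

Now the barriers themselves, in the same order of levels. With the saddle point and the minima on both sides kept as optimised at B3LYP-D3(BJ)/def2-SVP, the barrier in electronic energy above the separated molecules in the gas phase comes to 9.9 kcal/mol at B3LYP-D3(BJ)/def2-SVP, 14.7 kcal/mol at B3LYP-D3(BJ)/def2-TZVP, 11.8 kcal/mol at PBE0-D3(BJ)/def2-TZVP, 17.3 kcal/mol at ωB97M-V/def2-TZVP and 13.8 kcal/mol at ωB97X-D/def2-SVP.

Now the reaction energies, and I keep the same order. The geometry's own level returns a reaction energy of -45.1 kcal/mol at B3LYP-D3(BJ)/def2-SVP in the gas phase, in electronic energy, between the separate, relaxed molecules of the two sides. Next comes a reaction energy of -36.6 kcal/mol at B3LYP-D3(BJ)/def2-TZVP//B3LYP-D3(BJ)/def2-SVP in the gas phase, in electronic energy, between the separate, relaxed molecules of the two sides. Then I read a reaction energy of -48.3 kcal/mol at PBE0-D3(BJ)/def2-TZVP//B3LYP-D3(BJ)/def2-SVP in the gas phase, in electronic energy, between the separate, relaxed molecules of the two sides. After that stands a reaction energy of -46.0 kcal/mol at ωB97M-V/def2-TZVP//B3LYP-D3(BJ)/def2-SVP in the gas phase, in electronic energy, between the separate, relaxed molecules of the two sides. The list closes with a reaction energy of -53.5 kcal/mol at ωB97X-D/def2-SVP//B3LYP-D3(BJ)/def2-SVP in the gas phase, in electronic energy, between the separate, relaxed molecules of the two sides.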